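`Oc1ccc2c(c3c([nH]2)[cH:7][c:5]([c:9]2c3C(NC2=[O:8])=O)-[c:3]2[c:2](cc(c[cH:4]2)Cl)[Cl:6])c1`

The rings first: a five-membered imide ring is fused to a central benzene ring, which shares an edge with a five-membered ring holding a nitrogen that bears hydrogen, and that ring is fused in turn to an outer benzene ring with a hydroxy group. From the central benzene ring, the single bond C5-C3 runs out to a dichlorophenyl ring. Together this is a carbazole imide carrying a dichlorophenyl ring: `Oc1ccc2c(c3c([nH]2)[cH:7][c:5]([c:9]2c3C(NC2=[O:8])=O)-[c:3]2[c:2](cc(c[cH:4]2)Cl)[Cl:6])c1`. The moving part is the bond C5-C3, and the student's question is this: how does the dichlorophenyl ring get past the core? What happens here is a turn around the bond linking two aromatic rings, through the plane. Next to the axis, C7 bears a hydrogen, C9 belongs to a fused ring, C4 bears a hydrogen and C2 bears a chlorine. In the flat form C9 lines up with C4, and C7 with C2. OrbMol v2 (a neural network potential) gave energies and structures.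

The forecaster judged this path the kinder of the available passages, with the large groups on opposite sides. Both edges still looked crowded to it: Cl6 pressing on H7 seemed an ordinary clash beside the axis, and the five-membered imide ring appeared to splay its outer angle and send O8 toward the incoming ring. H4 was thought to run into the oxygen and the carbonyl carbon, with a weak attraction between H4 and O8 softening this only a little. The forecaster reasoned that the bond C5-C3 would stretch and that both rings would bend and buckle at the top of the barrier. It set the total in line with a biaryl whose substituted positions pass hydrogens. For the start, it judged conjugation weak against these clashes, and it held that the rings would stay strongly twisted, though short of perpendicular, as the hydrogen-bearing positions allowed some relaxation and O8 was mildly drawn to H4.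

Turn now from the forecast to the calculation. The potential stands in for ωB97M-V/def2-TZVPD. The twist of one ring against the other moves from about 65° through 1° at the saddle point to about 65°. On the twist at the start the forecaster said 62°, which is about 3° too narrow. Numbers mean gas-phase electronic energy, measured from the starting minimum, where nothing else is named. The calculation returns a barrier of 16.1 kcal/mol in electronic energy and 16.9 kcal/mol as the free energy of activation at 298 K (Grimme's treatment of low modes). The barrier rests on a single starting conformer. The guess for the barrier in electronic energy, 14.0 kcal/mol, came out 2.1 kcal/mol too low. The end minus the start comes to 0.0 kcal/mol in electronic energy, and the two count as level. In free energy at 298 K, the end minus the start is 0.1 kcal/mol. Next, look at the edges of the passing rings. Where C9 passes C4, the nearest approach is O8···H4 at 1.79 Å. On the edge where C7 faces C2, the closest contact at the saddle point is H7···Cl6 at 2.17 Å. Then look at the single bond and the angles around it. At the transition state C5-C3 measures 1.51 Å; it is 1.49 Å in the form it leaves and 1.49 Å in the form it reaches. The angle C5-C3-C2 reads 128° at the transition state, against 123° in the form it leaves and 123° in the form it reaches. The torsion C9-C5-C3-C2 is 179° at the saddle point. One last remark concerns the partner path. The passage with C9 facing C2 was not computed.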